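At the reactant end of the path the starting structure is `COC(C[CH:7]=[O+:1][BH3-:4])OC`. Oxygen O1 is bonded to boron B4 and, by a double bond, to carbon C7. Boron B4 carries three hydrogens, one of them named H4, and bears a formal negative charge; O1 bears a formal positive charge. Carbon C7 carries one hydrogen and a methylene group, and that methylene group leads to a carbon with two methoxy groups. A short chain of atoms runs from H4 through B4 and O1 to C7. The whole change as drawn is `COC(C[CH:7]=[O+:1][BH3-:4])OC>>COC(C[CH2:7][O:1][BH2:4])OC`. As drawn, from left to right, this step is a hydride shift from boron to carbon in the Lewis adduct of a borane and a carbonyl compound. In the drawing, H4-C7 forms and B4-H4 breaks. C7-O1 drops to a single bond. The other two hydrogens stay on B4, and neither the methylene group nor the two methoxy groups change any drawn bond. On the right-hand side C7 carries two hydrogens, B4 carries two, and the formal charges on O1 and B4 are gone.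

What follows is electronic energy at B3LYP-D3(BJ)/def2-SVP in the gas phase wherever nothing else is named, with each barrier counted from the minimum at the reactant end of the path. Bond orders are Wiberg bond orders in the IAO basis and charges are IAO charges. The drawing leaves three things open: where the transition state lies, how far the bond changes have come there, and how high the barrier stands. The path runs in one stage.

Where does the transition state lie? The transition state lies at 2% of the stretch of the path in which the bonds change. The atom to look at there is H4, shared by B4-H4 and H4-C7. 2% into the stretch of the path in which the bonds change, the electronic energy at B3LYP-D3(BJ)/def2-SVP in the gas phase stands at 15.1 kcal/mol above the minimum at the reactant end of the path; H4-C7 is 2.11 Å long (bond order 0.06), B4-H4 is 1.24 Å long (0.88). How far have the bond changes come at the transition state? Judged by how far the bond changes have come at the transition state, 6% on average (under 40% early, over 60% late), the transition state is early; the per cent of the stretch says where it lies on the way, which is another measure. How high is the barrier for H4 on its way from B4 to C7? The climb comes out as a 15.1 kcal/mol barrier in electronic energy above the minimum at the reactant end of the path at B3LYP-D3(BJ)/def2-SVP in the gas phase, beside a 13.5 kcal/mol barrier in electronic energy above the minimum at the reactant end of the path at ωB97M-V/def2-TZVP//B3LYP-D3(BJ)/def2-SVP in the gas phase.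

The next atom to look at is C7, the carbon that takes up H4. 50% into the stretch of the path in which the bonds change, the electronic energy at B3LYP-D3(BJ)/def2-SVP in the gas phase stands at 2.3 kcal/mol below the minimum at the reactant end of the path; H4-C7 is 1.27 Å long (bond order 0.58), B4-H4 is 1.46 Å long (0.31). The point at 50% of that stretch is not the path's end: its energy stands 36.0 kcal/mol above the minimum at the product end of the path. The step as drawn carries a reaction energy of -38.3 kcal/mol in electronic energy between the minima at the two ends of the path at B3LYP-D3(BJ)/def2-SVP in the gas phase.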